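The groups around the reacting atoms can be read directly from the drawing: `c1ccc([CH2:4][C:9][Cl:1])nc1>>c1ccc(/[CH:4]=[CH:9]\[Cl:1])nc1`. C4 is a methylene carbon, with H4 as one of its two hydrogens, and it is joined to the ring carbon next to the pyridine nitrogen. Its neighbour C9 holds the chlorine Cl1 and has no hydrogen on the left-hand side. The six-membered pyridine ring carries no label on its atoms, and it is drawn alike on both sides. On the right, the former H4 stands on C9, while C4 keeps its other hydrogen and the ring. So H4-C9 forms, H4-C4 breaks, and C4-C9 rises to a double bond.

The step drawn here, read from left to right, is a 1,2-shift of hydrogen in a singlet carbene.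

The saddle point and the minima on both sides were optimised at B3LYP-D3(BJ)/def2-SVP, and every other level discussed here is a single point on those geometries. How high does the saddle point stand over the reactant at that level? How large is the difference when the energy of the same structures is taken at the other levels? And what separates reactant from product at each? The scope of these questions is narrow: these levels and this one saddle point.

As a convention, unless the sentence names something else, read every energy as electronic energy at B3LYP-D3(BJ)/def2-SVP in the gas phase and every barrier as measured from the reactant at its lowest located minimum. The first pairing has one functional and two basis sets: going from B3LYP-D3(BJ)/def2-SVP to B3LYP-D3(BJ)/6-31G(d)//B3LYP-D3(BJ)/def2-SVP, in electronic energy in the gas phase, raises the barrier, counted from the reactant at its lowest located minimum, by 1.6 kcal/mol. The next level brings another functional on the basis set just used: going from B3LYP-D3(BJ)/def2-SVP to M06-2X/6-31G(d)//B3LYP-D3(BJ)/def2-SVP, in electronic energy in the gas phase, moves the barrier, counted from the reactant at its lowest located minimum, by 0.4 kcal/mol: the two values count as about the same. The remaining level brings another functional and another basis set: going from B3LYP-D3(BJ)/def2-SVP to ωB97X-D/def2-TZVP//B3LYP-D3(BJ)/def2-SVP, in electronic energy in the gas phase, moves the barrier, counted from the reactant at its lowest located minimum, by 0.9 kcal/mol: the two values count as about the same.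

For the passage of H4 from C4 to C9, the barrier in electronic energy above the reactant at its lowest located minimum in the gas phase, always with the saddle point and the minima on both sides as optimised at B3LYP-D3(BJ)/def2-SVP, comes to 9.8 kcal/mol at B3LYP-D3(BJ)/def2-SVP, 11.4 kcal/mol at B3LYP-D3(BJ)/6-31G(d), 10.2 kcal/mol at M06-2X/6-31G(d) and 10.7 kcal/mol at ωB97X-D/def2-TZVP.

What energy separates `Cl[C]Cc1ccccn1` from `Cl/C=C\c1ccccn1`, the two ends of this path? The calculation arrives at a -64.2 kcal/mol reaction energy between the reactant and the product, each at its lowest located minimum, in electronic energy at B3LYP-D3(BJ)/def2-SVP in the gas phase. Single points on those same minima yield a -63.5 kcal/mol reaction energy between the reactant and the product, each at its lowest located minimum, in electronic energy at B3LYP-D3(BJ)/6-31G(d)//B3LYP-D3(BJ)/def2-SVP in the gas phase. The two remaining levels yield a -63.6 kcal/mol reaction energy between the reactant and the product, each at its lowest located minimum, in electronic energy at M06-2X/6-31G(d)//B3LYP-D3(BJ)/def2-SVP in the gas phase, and a -60.6 kcal/mol reaction energy between the reactant and the product, each at its lowest located minimum, in electronic energy at ωB97X-D/def2-TZVP//B3LYP-D3(BJ)/def2-SVP in the gas phase.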